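Drawn with labels on the reacting atoms, the first reaction is `[H]/[N:12]=[C:6](\C)C(C)[CH:7](N)[OH:5]>>CC([CH:6](C)[NH2:12])[C:7](N)=[O:5]` and the second reaction is `[O:15]=[CH2:2].[H]/N=C\[CH:14](C)[CH3:10]>>[OH:15][CH3:2].[H]/N=C\[C:14](C)=[CH2:10]`. Both drawings show small open-chain molecules with an imine group among them, neither holds a ring or a formal charge, and the labels mark the atoms whose bonds change.

The first reaction starts from one molecule, `[H]/[N:12]=[C:6](\C)C(C)[CH:7](N)[OH:5]`. Its chain runs from C6 through a carbon bearing a methyl group to C7. C6 carries a methyl group of its own and is double-bonded to N12, which holds one hydrogen. C7 carries an amino group, the hydrogen H7 and the oxygen O5, and O5 holds H5 in a hydroxyl group. One end of the molecule is an imine, and the other end is a carbon with an amino group and a hydroxyl group on it. Two hydrogens cross from the one end to the other. H7 leaves C7 and goes to C6: the C7-H7 bond breaks and the C6-H7 bond forms. H5 leaves O5 and goes to N12: the O5-H5 bond breaks and the N12-H5 bond forms. In the same step, C7-O5 rises to a double bond and C6-N12 drops to a single bond. At the transition state the reacting atoms H5, O5, C7, H7, C6 and N12 form a ring of six atoms. The methyl-bearing carbon between C6 and C7 changes none of its bonds. What stands at the end is `C[CH:6]([NH2:12])C(C)[C:7](N)=[O:5]`: C7 is now the carbonyl carbon of a primary amide whose oxygen is O5, and N12 is the nitrogen of a primary amino group on C6. Imine and hydroxyl group are gone. Reactant and product hold the same atoms, so the first reaction is the isomerisation of one molecule. All barriers here stand at ωB97M-V/def2-TZVP on geometries from B3LYP-D3(BJ)/def2-SVP in the gas phase; the first reaction's barriers are counted from the minimum at the reactant end of the path, the second's from the separated molecules. Each reaction is one step in the calculation, with one saddle point between its two ends. Zero-point and thermal terms come from a frequency calculation at B3LYP-D3(BJ)/def2-SVP, at 298.15 K. The path of the first reaction runs from the imine with its hydroxyl-bearing carbon to the amide with its amino group. For the first reaction, in kcal/mol: 52.5 in electronic energy, 47.8 with zero-point energy, 47.4 as an enthalpy, 48.7 as a free energy (harmonic, 1 atm), 48.3 as a free energy (low modes after Grimme, 1 M).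

Two molecules go into the second reaction: formaldehyde, `[CH2:2]=[O:15]`, with O15 double-bonded to C2, and an imine, `[H]/N=C\[CH:14](C)[CH3:10]`. The imine holds one hydrogen on its nitrogen, and its imine carbon is bonded to C14. C14 carries H14 and two methyl groups; the labels single out one of these two, with its carbon C10 and its hydrogen H10. Formaldehyde takes up two hydrogens from the neighbouring carbons C14 and C10. H14 leaves C14 and goes to C2: the H14-C14 bond breaks and the C2-H14 bond forms. H10 leaves C10 and goes to O15: the H10-C10 bond breaks and the O15-H10 bond forms. In the same step, C14-C10 rises to a double bond and C2-O15 drops to a single bond. At the transition state the reacting atoms C2, O15, H10, C10, C14 and H14 form a ring of six atoms. Two molecules stand at the end: methanol, `[CH3:2][OH:15]`, with C2 bearing the hydroxyl group built on O15, and a new imine, `[H]/N=C\[C:14](=[CH2:10])C`, with a carbon-carbon double bond between C14 and C10. The imine group itself changes none of its bonds. The hydrogens travel as a pair from the imine to formaldehyde. The second reaction's barrier in kcal/mol: electronic energy 46.6; with zero-point energy 44.6; enthalpy 43.6; free energy (harmonic, 1 atm) 55.3; free energy (low modes after Grimme, 1 M) 53.8. At 298.15 K a move of the standard state from 1 atm to 1 M takes 1.9 kcal/mol (RT ln 24.46) off a free-energy barrier where two molecules become one saddle point, as in the second reaction; where one species goes in, as in the first reaction, it changes nothing. The low modes' treatment after Grimme moves the first reaction's barrier by -0.4 and the second's by +0.4 kcal/mol in the last step, apart from the standard state.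

Laid side by side, the second reaction starts from two molecules, the first reaction from one; in both a hydrogen is among the atoms whose bonds form or break. In each reaction two bonds to hydrogen break and two form, one bond between heavy atoms rises to a double bond, another drops to a single bond, and the reacting atoms form a ring of six atoms at the transition state. The drawings part in further ways. The first reaction takes its hydrogens from a carbon and an oxygen and puts them on a carbon and a nitrogen, while the second reaction takes both from carbons and puts them on a carbon and an oxygen. A carbon-oxygen double bond appears in the first reaction and disappears in the second. The imine group is used up in the first reaction and stands untouched in the second. The hydrogens of the first reaction pass between the two ends of one chain, and those of the second reaction pass from one molecule to another.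

Between the hydrogen shift along one chain and the hydrogen pair passed across two molecules, the first reaction's barrier is the higher by 5.9 kcal/mol in electronic energy and the lower by 5.5 kcal/mol in free energy (low modes after Grimme, 1 M): the two have changed places. One molecule goes into the first reaction and one comes out, while two go into the second reaction and two come out. Zero-point energy gives -2.7, the step to enthalpy +0.6, the step to free energy -10.4 and the last step +1.1 kcal/mol to the first reaction's barrier less the second's: in sum -11.4 kcal/mol, from +5.9 kcal/mol in electronic energy to -5.5 kcal/mol in free energy (low modes after Grimme, 1 M); a plus raises the first reaction's barrier against the second's. No other step moves the gap as far as the step to free energy does; the parts of the step to free energy and of the last step have opposite signs. For the lone chain and the pair of formaldehyde and imine, going from enthalpy to free energy (harmonic, 1 atm) moves the second reaction's barrier by +11.7 and the first reaction's by +1.3 kcal/mol: the second reaction's step is the higher by 10.4 kcal/mol. The single molecule of the first reaction is one structure at the start and one structure at its saddle point. The first reaction's step from enthalpy to free energy (harmonic, 1 atm), +1.3 kcal/mol, by its parts: 0.0 from translation, 0.0 from rotation, +1.3 kcal/mol from vibrations. Formaldehyde and the imine are two molecules at the start and one structure at their saddle point. The second reaction's step from enthalpy to free energy (harmonic, 1 atm), +11.7 kcal/mol, by its parts: +10.4 from translation, +4.1 from rotation, -2.8 kcal/mol from vibrations. With one molecule in one drawing and two in the other, translation and rotation, the motion of whole molecules, move the second reaction's barrier by +14.5 and the first reaction's by 0.0 kcal/mol: in the second reaction the vibrations give back a part of what the lost motion costs. For the present pair, as in 100 of 100 pairs of this kind, the reaction from two molecules has the higher step from enthalpy to free energy. Two molecules that move and turn freely become one structure at the saddle point; motions of whole molecules become vibrations, entropy is lost, and at 298.15 K that loss raises the free-energy barrier. Two hydrogens move in each reaction; with zero-point energy the first reaction's barrier changes by -4.7 and the second reaction's by -2.0 kcal/mol: the lower step, by 2.7 kcal/mol, is the first reaction's.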